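Take the reaction as drawn, `N#C[C:9]#[N+:8][O-:5].COC(=O)[C:1](CO)=[CH2:2]>>COC(=O)[C@@:1]1(CO)[O:5][N:8]=[C:9](C#N)[CH2:2]1`, and start with what sits on the reacting atoms. What does C9 carry? A cyano group, and on its other side C9 is tied by a triple bond to N8, which carries O5; N8 bears a formal plus charge and O5 a formal minus charge, so you are looking at a nitrile oxide. Now the alkene. C1 carries two groups, a methyl ester group and a hydroxymethyl group, while C2 is a plain methylene end with its two hydrogens.

Which atoms meet? Read the product and you find C9 bonded to C2 and O5 bonded to C1. The oxygen end of the nitrile oxide sits on the carbon with the two groups, and the carbon with the cyano group sits on the methylene end. Two bonds form, C9-C2 and O5-C1. C2-C1 drops to a single bond in the same step. C9-N8 drops to a double bond, and N8-O5 is drawn single on both sides. The formal charges of the left side are absent on the right.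

What do you get? Count the ring of the product: five atoms. Three of them, C9, N8 and O5, come from the nitrile oxide, and two, C1 and C2, come from the alkene. C1 ends up with four different neighbours: O5, C2, the ester carbon and the hydroxymethyl carbon. The cyano, ester and hydroxymethyl groups stand unchanged on both sides. At the saddle point the reacting atoms form a ring of five atoms, and the calculation has the ester carbonyl group s-trans to the reacting C2-C1 double bond in this transition state. How high is the barrier to it?

Energies are electronic, at B3LYP-D3(BJ)/def2-SVP; the barrier is counted from the complex of the two partners; each number in a solvent rests on single points at the gas-phase geometries and is set against the gas phase; 0.5 kcal/mol or less counts as about the same. The calculation finds a barrier of 12.6 kcal/mol in the gas phase for this step. In acetonitrile the conductor-like model raises the barrier by 0.3 kcal/mol and SMD raises it by 0.4 kcal/mol: both count as about the same as in the gas phase. In toluene the conductor-like model raises the barrier by 0.2 kcal/mol and SMD raises it by 0.5 kcal/mol: both count as about the same as in the gas phase. In the conductor-like model the barrier comes out about the same in acetonitrile and in toluene: 0.1 kcal/mol apart. The charges are IAO charges. The labelled atoms are C1 and C2 of the alkene and C9, N8 and O5 of the nitrile oxide: at them C9-C2 and O5-C1 form, C2-C1 drops to a single bond and C9-N8 drops to a double bond. Signs aside, the labelled atoms bear 0.14 e less charge at the transition state than at the reactant end of the path. In every 100 steps computed alike whose labelled atoms bear over 0.10 e less charge, signs aside, at the transition state, acetonitrile in the conductor-like model lowers the barrier in 30, raises it in 35 and leaves it about the same in 35: this step belongs to the 35 with about the same barrier; in SMD acetonitrile leaves this step's barrier about the same.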